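`Clc1ccc([B:5](c2ccc(Cl)cc2)[CH2:3][C:7]#[N:4])cc1`

Boron B5 carries two chlorophenyl groups and the methylene carbon C3, and C3 carries the cyano group, in which C7 is bonded to N4. The step as drawn is `Clc1ccc([B:5](c2ccc(Cl)cc2)[CH2:3][C:7]#[N:4])cc1>>Clc1ccc([B:5](c2ccc(Cl)cc2)[N:4]=[C:7]=[CH2:3])cc1`. The step drawn here, read from left to right, is a 1,3 shift of boron from carbon to nitrogen in alpha-boryl nitriles.

What do the structures fix? B5-N4 forms and B5-C3 breaks. C3-C7 gains double-bond character, and C7-N4 goes from a triple bond as drawn to a double bond. The drawing leaves the cost open.

What would one expect from the structures alone? The forecaster reasoned that the empty orbital on boron should make the shift accessible. Bending the nitrile at C7 and partly losing its triple bond should be the main cost. Boron would stay attached throughout, and that should keep the barrier below a dissociative path. For the end point, two effects were expected to nearly cancel. The forecaster argued that the nitrile should be more stable than the ketenimine. It also reasoned that a boron-nitrogen bond should be stronger than one to saturated carbon, and that donation from the nitrogen lone pair into boron should add to it. The chlorophenyl groups should enhance that donation slightly. The forecaster concluded that the product should lie below the reactant.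

A barrier needs its terms stated before it can be trusted. Unless something else is named, an energy here is an electronic energy at ωB97M-V/def2-TZVP on geometries from B3LYP-D3(BJ)/def2-SVP in the gas phase and a barrier is counted from the reactant at its lowest located minimum. How high is the climb, then? The calculation gives a 27.2 kcal/mol barrier at ωB97M-V/def2-TZVP//B3LYP-D3(BJ)/def2-SVP in the gas phase, in electronic energy, above the reactant at its lowest located minimum. The blind forecast of 18.0 kcal/mol for the barrier in electronic energy above the reactant at its lowest located minimum at ωB97M-V/def2-TZVP//B3LYP-D3(BJ)/def2-SVP in the gas phase came out 9.2 kcal/mol too low.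

Where else could the count start? The minimum at the reactant end of the path is a starting point of its own, and from there the saddle point stands at a 27.2 kcal/mol barrier at ωB97M-V/def2-TZVP//B3LYP-D3(BJ)/def2-SVP in the gas phase, in electronic energy, above the minimum at the reactant end of the path.

What does the choice of level do? Level after level on the same structures (the saddle point and the minima on both sides, from B3LYP-D3(BJ)/def2-SVP), the barrier in electronic energy above the reactant at its lowest located minimum in the gas phase reads 28.7 kcal/mol at B3LYP-D3(BJ)/def2-SVP, 26.3 kcal/mol at M06-2X/6-311+G(d,p), 24.7 kcal/mol at M06-2X/6-31G(d), 25.9 kcal/mol at PBE0-D3(BJ)/def2-TZVP and 27.2 kcal/mol at ωB97M-V/def2-TZVP. One comparison starts from the level of the geometries: from B3LYP-D3(BJ)/def2-SVP to M06-2X/6-311+G(d,p)//B3LYP-D3(BJ)/def2-SVP the barrier, counted from the reactant at its lowest located minimum, falls by 2.4 kcal/mol; both barriers are in electronic energy in the gas phase. A second keeps that start: from B3LYP-D3(BJ)/def2-SVP to M06-2X/6-31G(d)//B3LYP-D3(BJ)/def2-SVP the barrier, counted from the reactant at its lowest located minimum, falls by 4.0 kcal/mol; both barriers are in electronic energy in the gas phase. A third keeps it again: from B3LYP-D3(BJ)/def2-SVP to PBE0-D3(BJ)/def2-TZVP//B3LYP-D3(BJ)/def2-SVP the barrier, counted from the reactant at its lowest located minimum, falls by 2.8 kcal/mol; both barriers are in electronic energy in the gas phase.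

Where does the step lead? The two ends of the path stand at a -0.7 kcal/mol reaction energy at ωB97M-V/def2-TZVP//B3LYP-D3(BJ)/def2-SVP in the gas phase, in electronic energy, between the minima at the two ends of the path. The geometry's own level offers a -7.4 kcal/mol reaction energy at B3LYP-D3(BJ)/def2-SVP in the gas phase, in electronic energy, between the minima at the two ends of the path. The two species come to a -0.7 kcal/mol reaction energy at ωB97M-V/def2-TZVP//B3LYP-D3(BJ)/def2-SVP in the gas phase, in electronic energy, between the reactant and the product, each at its lowest located minimum. The blind forecast of -4.0 kcal/mol for the reaction energy in electronic energy between the reactant and the product, each at its lowest located minimum at ωB97M-V/def2-TZVP//B3LYP-D3(BJ)/def2-SVP in the gas phase came out 3.3 kcal/mol too low.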